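The forecaster thought of two hydrogens on seeing the reaction: the one on boron and the one on nitrogen. As drawn, the reaction is `[BH3-:4][NH3+:7].Cc1ccc([C:6](C(F)(F)F)=[O:1])cc1>>[BH2:4][NH2:7].Cc1ccc([C@@H:6](C(F)(F)F)[OH:1])cc1`. As drawn, from left to right, this step is a transfer of two hydrogens from an amine borane to a carbonyl group. Partner A is `[BH3-:4][NH3+:7]`, which bears H4, B4, H7 and N7, and partner B is `Cc1ccc([C:6](=[O:1])C(F)(F)F)cc1`, which bears O1 and C6. In partner A, boron and nitrogen each carry three hydrogens, and one of each leaves. In partner B, C6 carries the trifluoromethyl group and an aryl ring with a para methyl group, and O1 is double-bonded to C6. Two bonds form, H4-C6 and H7-O1, and two break, B4-H4 and H7-N7, while C6-O1 drops to a single bond. The products are `BN` and `Cc1ccc([C@H](O)C(F)(F)F)cc1`.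

The forecaster pictured H4 moving as a hydride to C6 and H7 moving as a proton to O1 in one concerted passage through a cyclic arrangement. It reasoned that the trifluoromethyl group should make C6 very electrophilic and should lower the barrier to hydride attack. The forecaster judged that the para methyl group on the ring should offset this effect only slightly. The barrier should then lie somewhat below that of an unactivated ketone. The forecaster thought the B4-H4 bond weak and hydridic, so stretching it should cost little. That bond should be stretched noticeably at the transition state and should still be unbroken, with the hydride already partly bonded to C6. The forecaster thought the H7-N7 bond stronger and expected the proton transfer to trail the hydride transfer. H7 should therefore still stand mostly on N7 at the transition state, with H7-O1 still a long contact. The forecaster concluded from the hydride transfer partway through and the proton transfer behind it that the transition state should be central.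

The calculation locates a saddle point with a single imaginary frequency of 642i cm-1, and the path has a single stage. How high is this pass, and what separates the two ends of the path? Barriers are counted from the complex of the two partners; unless something else is named they are given in electronic energy, in the gas phase, at ωB97M-V/def2-TZVP//B3LYP-D3(BJ)/def2-SVP. Across the whole step the calculation has a reaction energy of -22.3 kcal/mol in electronic energy between the minima at the two ends of the path at ωB97M-V/def2-TZVP//B3LYP-D3(BJ)/def2-SVP in the gas phase. For the pass itself it gives a barrier in electronic energy above the complex of the two partners at ωB97M-V/def2-TZVP//B3LYP-D3(BJ)/def2-SVP in the gas phase that comes to 11.6 kcal/mol. The blind forecast of 14.0 kcal/mol for the barrier in electronic energy above the complex of the two partners at ωB97M-V/def2-TZVP//B3LYP-D3(BJ)/def2-SVP in the gas phase was 2.4 kcal/mol too high.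

The geometry comes next, beginning at boron. The path sets out with B4-H4 measuring 1.23 Å at the reactant end of the path and arrives at B4-H4 measuring 1.36 Å at the transition state. The forecast of 1.40 Å for B4-H4 was 0.04 Å too long, which counts as a hit. At the carbon end, the optimised saddle point has H4-C6 measuring 1.42 Å, and the path closes with H4-C6 measuring 1.11 Å at the product end of the path. The nitrogen side opens with H7-N7 measuring 1.03 Å at the reactant end of the path and comes to H7-N7 measuring 1.12 Å at the transition state. On the oxygen side the path ends with H7-O1 measuring 0.97 Å at the product end of the path, and the saddle point has H7-O1 measuring 1.42 Å at the transition state. The forecast of 1.55 Å for H7-O1 was 0.13 Å too long.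

What has moved between the two partners by this point on the path? Charges are IAO charges and bond orders are Wiberg bond orders in the IAO basis, at B3LYP-D3(BJ)/def2-SVP. Partner A has given up 0.29 e of charge at the transition state, and partner B has taken up 0.29 e of charge at the transition state. Two atoms show this transfer from the reactant end onward. The path carries a charge of -0.40 e on O1 at the reactant end of the path over to a charge of -0.53 e on O1 at the transition state, and on the boron side it carries a charge of -0.35 e on B4 at the reactant end of the path over to a charge of -0.16 e on B4 at the transition state. Two orbital gaps can be set beside that flow of charge. Among the frontier orbitals of the partners, the gap from the HOMO of partner A to the LUMO of partner B at B3LYP-D3(BJ)/def2-SVP, 5.1 eV, is smaller than the gap from the HOMO of partner B to the LUMO of partner A at B3LYP-D3(BJ)/def2-SVP, 7.5 eV.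

What does it cost to bend the two partners into their shapes at the saddle point? The electronic distortion energy of partner A at B3LYP-D3(BJ)/def2-SVP in the gas phase, 17.1 kcal/mol, is larger than that of partner B, 14.9 kcal/mol. Against that cost stands an electronic interaction energy of -34.7 kcal/mol between the two distorted partners at the transition state at B3LYP-D3(BJ)/def2-SVP in the gas phase.

The imaginary mode can be divided among the four bonds that form and break. Here, of the stretching of the four forming and breaking bonds in the imaginary mode, H4-C6 makes up 51%.

The remaining question is how far each of these bonds has travelled. On the path of H4, B4-H4 stands at 46% of its change in bond order at the transition state, and H4-C6 stands at 42% of its change in bond order. On the path of H7, H7-N7 stands at 26% of its change in bond order, and H7-O1 stands at 26% of its change in bond order. Alongside these stand C6-O1 with a bond order of 1.39 and B4-N7 with a bond order of 0.90. The four forming and breaking bonds have made 35% of their change in bond order on average. The blind forecast that the transition state would be central does not hold: this is an early transition state.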